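On seeing the structures, the forecaster thought of a nitrogen walking from one carbon to another. The step as drawn is `[H]/N=[C:1](/[C:7](=C)[CH:3]=C)[N:9](C)O>>C=[CH:3][N:9](C)O.C=[C:7]=[C:1]=N`. Read it as you would read any scheme on a whiteboard. On the left sits one molecule. C1 carries an imine nitrogen with its hydrogen, the nitrogen N9, and C7. N9 bears a methyl group and a hydroxy group. C7 carries a methylene end and the vinyl carbon C3, which ends in a second methylene. On the right stand two molecules. One keeps C3 and its methylene and now has N9 attached to C3, with the methyl and hydroxy groups still in place. The other is a chain of four heavy atoms, the methylene carbon, C7, C1 and the imine nitrogen, joined by three double bonds. So N9-C3 forms, C7-C3 and N9-C1 break, and C1-C7 rises to a double bond. Neither side of the scheme shows a ring, and no hydrogen changes its place.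

The forecaster pictured N9, C1, C7 and C3 as a ring of four atoms at the transition state. It reasoned that a four-centred shift would get none of the help of a six-centred array, and it expected the barrier to pay for that. The forecaster thought the lone pair on N9 and the vinyl group on C3 would soften the cost somewhat. The forecaster judged that building a cumulene and breaking a strong carbon-carbon single bond would be strongly uphill. It reasoned that so demanding a step should place the transition state toward the product. It expected both breaking bonds to be stretched by then and N9-C3 to be only partly made. The forecaster concluded that the transition state would be late, with the cumulene around C1 and C7 largely in place.

Now to the calculation, where the level is ωB97M-V/def2-TZVP//B3LYP-D3(BJ)/def2-SVP in the gas phase and the energies are given in electronic energy, unless something else is named; a barrier is counted from the minimum at the reactant end of the path. What does the whole change cost, from the one molecule on the left to the two on the right? For the overall change, the calculation has a reaction energy of 47.5 kcal/mol in electronic energy between the minima at the two ends of the path at ωB97M-V/def2-TZVP//B3LYP-D3(BJ)/def2-SVP in the gas phase. And how high is the top of the climb on the way there? The climb comes out as a barrier of 90.8 kcal/mol in electronic energy above the minimum at the reactant end of the path at ωB97M-V/def2-TZVP//B3LYP-D3(BJ)/def2-SVP in the gas phase. The blind forecast of 55.0 kcal/mol for the barrier in electronic energy above the minimum at the reactant end of the path at ωB97M-V/def2-TZVP//B3LYP-D3(BJ)/def2-SVP in the gas phase came out 35.8 kcal/mol too low.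

Next come the bonds, starting with the carbon-carbon bond that gives way. Here the calculation has C7-C3 measuring 1.48 Å at the reactant end of the path, then C7-C3 measuring 1.99 Å at the transition state. The forecast of 2.10 Å for C7-C3 came out 0.11 Å too long, which counts as a hit.

What about the bond that ties N9 to its old carbon? The optimised structures have N9-C1 measuring 1.42 Å at the reactant end of the path, then N9-C1 measuring 1.57 Å at the transition state. The forecast of 1.95 Å for N9-C1 came out 0.38 Å too long.

The bond that forms comes next, with N9-C3 measuring 1.55 Å and N9-C3 measuring 1.38 Å at the product end of the path.

The top of the climb comes next, and by bond order is meant the Wiberg bond order in the IAO basis, by charge the IAO charge, at B3LYP-D3(BJ)/def2-SVP. The top of the climb carries a bond order of 0.82 for N9-C3 at the transition state and a bond order of 0.47 for C7-C3. Beside these stand a bond order of 0.77 for N9-C1 and a bond order of 1.19 for C1-C7. Of the two breaking bonds, the bond order of C7-C3 at the transition state, 0.47, is smaller than that of N9-C1, 0.77.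

How far along the way does that put each bond? N9-C3 has covered 72% of the way to its product bond order at the transition state. C7-C3 has covered 56% of the way to its product bond order, and N9-C1 has covered 28% of the way to its product bond order. At the transition state, N9-C1 is less advanced than C7-C3, and along the path C7-C3 changes before N9-C1. As for the course of the whole step, the path runs in one stage. The three forming and breaking bonds have made 52% of their change in bond order on average at the transition state. The blind forecast that the transition state would be late does not hold: this is a central transition state.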